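Notes to self, starting from what sits at the reacting atoms as drawn: `COC(=O)OC(C)(C)[C:7]#[CH:1].C[S:6][OH:4]>>COC(=O)OC(C)(C)[C:7](=[CH2:1])[S@@:6](C)=[O:4]`. The step drawn here, read from left to right, is a syn addition of a sulfenic acid to an alkyne over five centres, giving the vinyl sulfoxide. Two molecules stand on the left. The alkyne ends in C1, which carries one hydrogen; its other alkyne carbon, C7, is bonded to a carbon that bears two methyl groups and the oxygen of a methyl carbonate group, and that carbon has no hydrogen. In the sulfenic acid, S6 carries a methyl group and O4, and O4 carries H4. One molecule stands on the right, the vinyl sulfoxide, holding every atom of both partners. The new bonds are C7-S6 and C1-H4, and O4-H4 is gone: H4 passes from O4 to C1. C1-C7 is drawn triple on the left and double on the right. C1 is now a methylene end, with its own hydrogen and the former H4. The sulfur-oxygen bond is drawn single in the acid and double in the sulfoxide, and the drawing gives S6 one defined configuration. Electronic energies in the gas phase are used throughout; both levels are run on one set of geometries, from B3LYP-D3(BJ)/def2-SVP; by reaction energy is meant the difference between the separate, relaxed molecules of the two sides. From B3LYP-D3(BJ)/def2-SVP to ωB97M-V/def2-TZVP this step's reaction energy goes from -29.9 kcal/mol to -32.6 kcal/mol, a shift of -2.7 kcal/mol. In this class, with 289 steps counted, the median shift is -4.4 kcal/mol and eight of ten fall between -5.1 kcal/mol and -2.8 kcal/mol; this step, one of those counted, lies over that span. For a further step in this class, the estimate of the reaction energy at ωB97M-V/def2-TZVP is the value at B3LYP-D3(BJ)/def2-SVP less 4.4 kcal/mol, usually to within 1.6 kcal/mol, as far as that span reaches from the median; such a margin covers the move from one level to the other and says nothing of the error left at the second. For this step the rule yields -29.9 kcal/mol less 4.4 kcal/mol, that is -34.3 kcal/mol, against -32.6 kcal/mol at ωB97M-V/def2-TZVP, 1.7 kcal/mol away, outside the margin.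

How often such an estimate holds was counted on some computed cases of the class; for further cases it may hold less often.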